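A: On seeing `C[O:4]/[C:2](O)=[C:9](/N)[C:1]#N`, the forecaster thought of a methoxy group that would have to swing across a two-carbon unit onto the cyano carbon. The changes are plain from the drawing. O4 is bonded to C2, C2 is double-bonded to C9, and C9 carries both the amino group and the cyano carbon C1. The products are `COC#N` and `NC#CO`.

B: So O4-C1 forms, while C9-C1 breaks and C2-O4 breaks. And the atoms involved?

A: O4, C2, C9 and C1, a ring of four atoms at the transition state. The forecaster reasoned that a four-center shift of this kind would be poor in orbital symmetry and should carry a stiff barrier. It thought that the lone pairs on the migrating oxygen might bridge both carbons in part, but that this would not make the step easy.

B: What did it make of the substituents?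

A: The forecaster judged the amino and hydroxyl groups to be donors that would stabilise the starting enol together with the cyano group, and it thought the alkyne fragment would lack that stabilisation. The forecaster concluded that the products should lie high above the reactant. From that it inferred that the transition state would come late and should already look like two separating fragments. It pictured C9-C1 as well stretched, and it expected O4-C1 to be fairly well formed yet still long.

B: Then the geometry. How long is the new bond at the saddle point?

A: The optimised structure has O4-C1 measuring 1.50 Å at the transition state, on its way to O4-C1 measuring 1.28 Å at the product end of the path. For that distance, the blind forecast of 1.85 Å for O4-C1 at the transition state was 0.35 Å too long.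

B: And the bond to the cyano carbon that has to go?

A: It starts as C9-C1 measuring 1.43 Å at the reactant end of the path, and the saddle point shows C9-C1 measuring 1.50 Å at the transition state. The forecast of 2.05 Å for C9-C1 was 0.55 Å too long.

B: Which leaves the methoxy oxygen's old bond.

A: In the calculation that is C2-O4 measuring 1.34 Å at the reactant end of the path and then C2-O4 measuring 2.10 Å at the transition state. The motion across the saddle point has a single imaginary frequency of 306i cm-1, and of the stretching of the three forming and breaking bonds in the imaginary mode, C2-O4 makes up 74%.

B: Lengths are one measure. What do the bond orders say about how far each bond has come?

A: A word on definitions: charges are IAO charges and bond orders are Wiberg bond orders in the IAO basis, at B3LYP-D3(BJ)/def2-SVP. On that scale O4-C1 has covered 60% of the way to its product bond order at the transition state, and C9-C1 has covered 18% of the way to its product bond order. For the third bond, C2-O4 has covered 73% of the way to its product bond order. The carbon pair of the nascent alkyne appears as C2-C9 with a bond order of 1.49.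

B: And averaged over the three?

A: On average the three forming and breaking bonds stand at 51% of their change in bond order. As to where the saddle point lies along the path, the blind forecast that the transition state would be late does not hold: the saddle point is central.

B: Now the energies. What is the convention?

A: Throughout, barriers are counted from the minimum at the reactant end of the path; unless something else is named they are given in electronic energy, in the gas phase, at ωB97M-V/def2-TZVP//B3LYP-D3(BJ)/def2-SVP. The two ends of the path are separated by a reaction energy in electronic energy between the minima at the two ends of the path at ωB97M-V/def2-TZVP//B3LYP-D3(BJ)/def2-SVP in the gas phase that comes to 58.0 kcal/mol.

B: How high is the climb to the four-membered ring?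

A: The calculation gives a barrier in electronic energy above the minimum at the reactant end of the path at ωB97M-V/def2-TZVP//B3LYP-D3(BJ)/def2-SVP in the gas phase that comes to 91.7 kcal/mol. On the height, the blind forecast of 68.0 kcal/mol for the barrier in electronic energy above the minimum at the reactant end of the path at ωB97M-V/def2-TZVP//B3LYP-D3(BJ)/def2-SVP in the gas phase was 23.7 kcal/mol too low.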